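As drawn, the diene `N#C[C:2]([CH:1]=[CH2:7])=[CH2:3]` carries a cyano group on its inner carbon C2, between the methylene end C3 and the vinyl unit made of C1 and C7. Its partner `C=CC(=O)[CH:9]=[CH2:6]` is a ketone with two vinyl arms, and only one arm reacts: C9 is joined to the carbonyl carbon and C6 is the methylene end. C7-C6 forms and C3-C9 forms, so a six-membered carbocycle closes, `C=CC(=O)[C@@H:9]1[CH2:3][C:2](C#N)=[CH:1][CH2:7][CH2:6]1`. In that ring C1-C7, C2-C3 and C6-C9 drop to single bonds, C1-C2 rises to a double bond that still bears the cyano group, and C9 keeps the unchanged enone arm as a substituent. The reacting atoms make up a ring of six at the transition state, which is endo and has the ketone's carbonyl group s-cis to the reacting C6-C9 double bond.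

The forecaster reasoned that the cyano group pulls electron density out of the diene and that the ketone does the same to the reacting alkene. It reasoned that two such partners would lack the orbital stabilisation of a complementary pair, so the climb should be raised. The forecaster judged the joining of C9 to C3 to be the less intuitively polarised orientation, which it thought would push the climb up further. For the energy of reaction the forecaster argued that trading two pi bonds for two sigma bonds should release a typical amount, and it expected the conjugation kept in the product to leave that amount unchanged.

A convention is needed at this point: energies are given in electronic energy at ωB97M-V/def2-TZVP//B3LYP-D3(BJ)/def2-SVP in the gas phase, unless something else is named, and a barrier is counted from the separated molecules. On that footing the saddle point corresponds to a barrier of 14.1 kcal/mol in electronic energy above the separated molecules at ωB97M-V/def2-TZVP//B3LYP-D3(BJ)/def2-SVP in the gas phase. Regarding this height, the blind forecast of 19.0 kcal/mol for the barrier in electronic energy above the separated molecules at ωB97M-V/def2-TZVP//B3LYP-D3(BJ)/def2-SVP in the gas phase lies 4.9 kcal/mol over the calculated value. The product side closes with a reaction energy in electronic energy between the separate, relaxed molecules of the two sides at ωB97M-V/def2-TZVP//B3LYP-D3(BJ)/def2-SVP in the gas phase that comes to -48.5 kcal/mol. The blind forecast of -38.0 kcal/mol for the reaction energy in electronic energy between the separate, relaxed molecules of the two sides at ωB97M-V/def2-TZVP//B3LYP-D3(BJ)/def2-SVP in the gas phase lies 10.5 kcal/mol over the calculated value.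

The same saddle point can be quoted in other kinds of energy. With vibrations included, going from electronic energy to electronic energy with zero-point energy at B3LYP-D3(BJ)/def2-SVP in the gas phase raises the barrier, counted from the separated molecules, by 1.9 kcal/mol. One step on, going from electronic energy to enthalpy at B3LYP-D3(BJ)/def2-SVP in the gas phase moves the barrier, counted from the separated molecules, by 1.0 kcal/mol, which counts as about the same. The free energy is a different matter: going from electronic energy to free energy (harmonic, 1 atm) at B3LYP-D3(BJ)/def2-SVP in the gas phase raises the barrier, counted from the separated molecules, by 15.0 kcal/mol. With the low modes treated after Grimme, the calculation yields a barrier of 29.6 kcal/mol in free energy (low modes after Grimme, 1 atm) above the separated molecules at ωB97M-V/def2-TZVP//B3LYP-D3(BJ)/def2-SVP in the gas phase. The standard state of a free energy for dissolved species is a fixed reference concentration of one mole per litre for every species, in place of the reference pressure used for a gas. Quoted in that state, the harmonic value is a barrier of 27.1 kcal/mol in free energy (harmonic, 1 M) above the separated molecules at ωB97M-V/def2-TZVP//B3LYP-D3(BJ)/def2-SVP in the gas phase.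

There remains the starting point of the count. The two molecules form a complex on their way to the saddle point, and from there one obtains a barrier of 16.6 kcal/mol in electronic energy above the complex of the two partners at ωB97M-V/def2-TZVP//B3LYP-D3(BJ)/def2-SVP in the gas phase.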